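`c1ccc(O[C@@H:9]([CH2:3][CH:8]=[CH2:7])[CH:1]=[CH2:6])cc1>>c1ccc(O/[CH:9]=[CH:1]\[CH2:6][CH2:7][CH:8]=[CH2:3])cc1`

`Clc1ccc([C@H:9]([CH2:3][CH:8]=[CH2:7])[CH:1]=[CH2:6])cc1>>Clc1ccc(/[CH:9]=[CH:1]\[CH2:6][CH2:7][CH:8]=[CH2:3])cc1`

The two reactions shown share their class: either one, taken from left to right as drawn, is a Cope rearrangement.

The phenoxy member and the 4-chlorophenyl member are built on the same six-carbon chain: C6, C1, C9, C3, C8, C7. On the left-hand side of each, C9 is a saturated carbon with one hydrogen. It carries a vinyl arm, C1 and C6, and an allyl arm, C3, C8 and C7, with double bonds at C1-C6 and C7-C8. The right-hand side of each is an open chain with a double bond at each end: C9-C1 at the end with the group, then the methylene carbons C6 and C7, then C8-C3 at the far end. In both reactions, C7-C6 forms and C3-C9 breaks. C8-C3 rises to a double bond, and so does C9-C1. C7-C8 drops to a single bond, and so does C1-C6.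

The changed group is the one on C9. In the phenoxy member it is tied to C9 through its oxygen. In the 4-chlorophenyl member it is tied to C9 through a ring carbon, and the chlorine stands further off, on the opposite ring carbon. On both sides the group sits directly on C9, an atom whose bonds change.

The reaction energies compared are electronic ones, for the gas phase; the same structures, those optimised at B3LYP-D3(BJ)/def2-SVP, are used at both levels; one definition serves both members: right-hand side less left-hand side, taken between the reactant and the product, each at its lowest located minimum; which member has the lower, that is the more negative, reaction energy is said only for differences above 1.0 kcal/mol.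

Taken at B3LYP/def2-SVP, the reaction energy is -3.1 kcal/mol in the phenoxy member's case and -4.8 kcal/mol in the 4-chlorophenyl member's: the 4-chlorophenyl member is lower in reaction energy by 1.7 kcal/mol.

The reaction energies at B3LYP-D3(BJ)/def2-SVP are -3.9 kcal/mol (the phenoxy member) and -4.4 kcal/mol (the 4-chlorophenyl member); neither is named as the lower, since 0.5 kcal/mol is too close to call.

The difference, the 4-chlorophenyl member's reaction energy less the phenoxy member's, is what a formal exchange would cost or give: the 4-chlorophenyl member's reaction forwards together with the phenoxy member's backwards.

Putting B3LYP-D3(BJ)/def2-SVP in place of B3LYP/def2-SVP shifts the phenoxy member's reaction energy by -0.8 kcal/mol and the 4-chlorophenyl member's by +0.4 kcal/mol; the difference reads -1.7 kcal/mol at B3LYP/def2-SVP and -0.5 kcal/mol at B3LYP-D3(BJ)/def2-SVP and so changes by 1.2 kcal/mol.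

For 249 pairs from 192 reactions of the class, signs aside, the median is 1.2 kcal/mol for a reaction energy's shift and 0.9 kcal/mol for a difference's change, and 1.7 kcal/mol bounds the change in eight pairs out of ten; 201 pairs can be ranked at B3LYP/def2-SVP, and at B3LYP-D3(BJ)/def2-SVP the ranking is unchanged in 160, reversed in 2 and lost, as too close, in 39; this pair is part of that count.

For a pair of the class that was not counted, estimate the difference at B3LYP-D3(BJ)/def2-SVP by the one at B3LYP/def2-SVP; eight times out of ten the two lie within 1.7 kcal/mol; the ranking is kept in 160 of 201 ranked pairs; the 0.9 kcal/mol of a difference compares with 1.2 kcal/mol for a reaction energy on its own: larger, though not double; agreement between the two settings is counted; the accuracy of either level is a separate matter.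

Carried over unchanged, this pair's difference would be off by 1.2 kcal/mol, within the 1.7 kcal/mol allowed; the 4-chlorophenyl member lies lower at B3LYP/def2-SVP, while at B3LYP-D3(BJ)/def2-SVP no lower member can be named.

How often such an estimate holds was counted on some computed cases of the class; for further cases it may hold less often.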